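Question: how does the computed barrier of the cycloaddition of `[CH2:1]=[CH:2]/[CH:4]=[CH:3]/[N+](=O)[O-]` with `O=C1[CH:7]=[CH:5]CO1` differ from one level of theory to another when the structures are kept as first optimised?

Answer. At the saddle point the reacting atoms C1, C2, C4, C3, C5 and C7 form a ring of six atoms, and its shape is exo. The labelled reaction is `O=[N+]([O-])/[CH:3]=[CH:4]/[CH:2]=[CH2:1].O=C1OC[CH:5]=[CH:7]1>>O=C1OC[C@@H:5]2[C@@H:3]([N+](=O)[O-])[CH:4]=[CH:2][CH2:1][C@H:7]12`. In the diene `O=[N+]([O-])/[CH:3]=[CH:4]/[CH:2]=[CH2:1]` the nitro group stands on C3, and C1 is the methylene end. In the lactone `O=C1OC[CH:5]=[CH:7]1` C7 is bonded to the carbonyl carbon and C5 to the ring methylene group next to the oxygen. Two bonds form: C1-C7 closes and C3-C5 closes. C1-C2, C4-C3 and C7-C5 each drop to a single bond, while C2-C4 rises to a double bond. The product `O=C1OC[C@H:5]2[C@@H:7]1[CH2:1][CH:2]=[CH:4][C@@H:3]2[N+](=O)[O-]` thus holds a new carbocycle joined to the lactone along C5 and C7.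

How high is the barrier, and what does the reaction energy come to? The convention is stated once: barriers are counted from the separated molecules; unless something else is named they are given in electronic energy, in the gas phase, at B3LYP-D3(BJ)/def2-SVP. The structures of the saddle point and of the minima were optimised at that level, and every other level is a single point on them. The geometry's own level yields a barrier in electronic energy above the separated molecules at B3LYP-D3(BJ)/def2-SVP in the gas phase that comes to 11.9 kcal/mol. The step ends with a reaction energy of -43.4 kcal/mol in electronic energy between the separate, relaxed molecules of the two sides at B3LYP-D3(BJ)/def2-SVP in the gas phase.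

What do the other levels give for this one saddle point? With the Pople basis the calculation finds a barrier in electronic energy above the separated molecules at B3LYP-D3(BJ)/6-31G(d)//B3LYP-D3(BJ)/def2-SVP in the gas phase that comes to 12.0 kcal/mol. Set against B3LYP-D3(BJ)/def2-SVP, B3LYP-D3(BJ)/6-31G(d)//B3LYP-D3(BJ)/def2-SVP moves the barrier, counted from the separated molecules, by 0.1 kcal/mol, which counts as about the same, both in electronic energy in the gas phase. The next level in line has a barrier in electronic energy above the separated molecules at M06-2X/6-31G(d)//B3LYP-D3(BJ)/def2-SVP in the gas phase that comes to 14.3 kcal/mol, along with a reaction energy of -48.5 kcal/mol in electronic energy between the separate, relaxed molecules of the two sides at M06-2X/6-31G(d)//B3LYP-D3(BJ)/def2-SVP in the gas phase. Set against B3LYP-D3(BJ)/def2-SVP, M06-2X/6-31G(d)//B3LYP-D3(BJ)/def2-SVP raises the barrier, counted from the separated molecules, by 2.4 kcal/mol, both in electronic energy in the gas phase. Its companion with the extended basis comes out with a barrier in electronic energy above the separated molecules at M06-2X/6-311+G(d,p)//B3LYP-D3(BJ)/def2-SVP in the gas phase that comes to 16.0 kcal/mol. Set against B3LYP-D3(BJ)/def2-SVP, M06-2X/6-311+G(d,p)//B3LYP-D3(BJ)/def2-SVP raises the barrier, counted from the separated molecules, by 4.1 kcal/mol, both in electronic energy in the gas phase. The remaining level returns a barrier in electronic energy above the separated molecules at ωB97X-D/def2-SVP//B3LYP-D3(BJ)/def2-SVP in the gas phase that comes to 15.9 kcal/mol. Set against B3LYP-D3(BJ)/def2-SVP, ωB97X-D/def2-SVP//B3LYP-D3(BJ)/def2-SVP raises the barrier, counted from the separated molecules, by 4.0 kcal/mol, both in electronic energy in the gas phase.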